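One bond has to be made in `CC(C)[N+:9](=[CH2:7])[C-:3](C#N)[C:4](C#N)=[O:2]>>CC(C)[N:9]1[CH2:7][O:2][C:4](C#N)=[C:3]1C#N`: C7-O2 forms, and none is drawn as breaking. The drawing also asks for changes along the chain. N9-C7 drops to a single bond. C4-O2 drops to a single bond. C3-C4 rises to a double bond. As drawn, from left to right, this step is a ring closure of an acyl azomethine ylide to a 4-oxazoline.

On the left, N9 carries the isopropyl group and is joined to C7, a methylene end, and to C3. C3 bears a cyano group and is joined to C4, which bears the second cyano group and O2. N9 has a formal positive charge and C3 a formal negative charge. On the right these formal charges are gone. C7 and O2 stand at the two ends of the open chain, and the new bond joins them. The product holds a five-membered ring. Going round it, one meets N9, C7, O2, C4 and C3. The cyano groups stay on C3 and C4, and the isopropyl group stays on N9.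

The open matters are the height of the barrier, the place of the transition state and the state of C7-O2 along the way. The setting, unless another is named: electronic energy, B3LYP-D3(BJ)/def2-SVP, the gas phase, with a barrier measured from the minimum at the reactant end of the path. Throughout, by bond order is meant the Wiberg bond order in the IAO basis.

The pair to watch is C7 and O2. How far apart are they, and what bond order do they have, at the opening point of the stretch in which the bonds change? The point at 4% of the stretch of the path in which the bonds change has an electronic energy at B3LYP-D3(BJ)/def2-SVP in the gas phase of 6.4 kcal/mol above the minimum at the reactant end of the path, with 2.36 Å for C7-O2 (bond order 0.16).

The path runs in one stage. Where does the transition state lie on it? 45% of the stretch of the path in which the bonds change lies before the transition state.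

How high does the path go at that transition state? Computed along the path, the step has a barrier of 8.9 kcal/mol at B3LYP-D3(BJ)/def2-SVP in the gas phase, in electronic energy, above the minimum at the reactant end of the path. Beside it stands a barrier of 6.9 kcal/mol at ωB97M-V/def2-TZVP//B3LYP-D3(BJ)/def2-SVP in the gas phase, in electronic energy, above the minimum at the reactant end of the path.

How far has the bond change come at the transition state? Judged by how far the bond change has come at the transition state, 36% (under 40% early, over 60% late), the transition state is early; the per cent of the stretch says where it lies on the way, which is another measure.

And at which place in the stretch does C7-O2 reach the middle of its change? C7-O2 is half changed at 57% of the stretch of the path in which the bonds change.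

C7 and O2 remain the atoms to look at. What length and bond order does C7-O2 reach at the last point taken here? The point at 96% of the stretch of the path in which the bonds change has an electronic energy at B3LYP-D3(BJ)/def2-SVP in the gas phase of 0.9 kcal/mol below the minimum at the reactant end of the path, with 1.50 Å for C7-O2 (bond order 0.85). The point at 96% of that stretch is not the path's end: its energy stands 2.2 kcal/mol above the minimum at the product end of the path. The step has a -3.1 kcal/mol reaction energy at B3LYP-D3(BJ)/def2-SVP in the gas phase, in electronic energy, between the minima at the two ends of the path.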